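Which bonds have to be made and broken, and between which labelled atoms, in the step `C[C:3](/[CH:7]=[C:5](/c1cc(F)cc(F)c1)[CH:2]=[CH2:8])=[C:9]=O>>C[C:3]1=[CH:7][C:5](c2cc(F)cc(F)c2)=[CH:2][CH2:8][C:9]1=O`?

The step drawn here, read from left to right, is a six-electron ring closure of a dienylketene to a cyclohexa-2,4-dienone.

C9-C8 is the one bond that forms, and no bond breaks outright. The reactant `[CH2:8]=[CH:2]/[C:5](=[CH:7]\[C:3](C)=[C:9]=O)c1cc(F)cc(F)c1` is an open chain of six carbons in the sequence C9, C3, C7, C5, C2, C8. At one end of this chain stands the ketene unit, where C9 has a double bond to oxygen and a double bond to C3. At the other end stands a methylene carbon, C8, double-bonded to C2. The product `C[C:3]1=[CH:7][C:5](c2cc(F)cc(F)c2)=[CH:2][CH2:8][C:9]1=O` is a six-membered ring of the same six carbons, and in it the ketone carbon C9 lies between C3 and C8.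

C9-C3 drops to a single bond. C3-C7 rises to a double bond. C7-C5 drops to a single bond. C5-C2 rises to a double bond. C2-C8 drops to a single bond.

C3 carries a methyl group, and C5 carries a phenyl group with two fluorine atoms, each meta to the carbon joined to C5. C7 and C2 carry one hydrogen each, C8 carries two, and C9 carries none.

The geometries are those optimised in the gas phase, and a solvent model enters by single-point energies on them; the barriers told here are electronic energies, all at B3LYP-D3(BJ)/def2-SVP; each barrier stands above the minimum at the reactant end of the path.

For this step the calculation gives a barrier of 6.4 kcal/mol in the gas phase and of 6.1 kcal/mol in a conductor-like polarizable continuum model of toluene, a shift of -0.3 kcal/mol with the change of medium.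

Taking the 67 counted steps of the class together, this change of medium moves the barrier by -0.2 kcal/mol in the median; -0.3 kcal/mol to -0.1 kcal/mol covers eight of ten steps; this step is one of the counted; it lies at the lower edge of that span.

Should a further step of the class come up, the barrier in the gas phase less 0.2 kcal/mol serves as the estimate of the one in the conductor-like model of toluene, in most cases within 0.1 kcal/mol (so far does the span reach from its median); the margin is on the shift alone, not on how true the continuum model is.

With this step's own numbers the rule reads 6.4 kcal/mol less 0.2 kcal/mol, or 6.2 kcal/mol, beside 6.1 kcal/mol computed in the conductor-like model of toluene, a distance of 0.1 kcal/mol, inside the margin; with nothing taken off the gap would be 0.3 kcal/mol.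

How often such an estimate holds was counted on some computed cases of the class; for further cases it may hold less often.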